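In `CCC[C@@H]1C[C@:3]2(C)[N:4]=[CH:2][C@H:6]1[N:9]=[N:5]2>>CCC[C@@H]1C[C:3](C)=[N:4][CH:2]=[CH:6]1.[N:9]#[N:5]`, C3 carries a methyl group and the ring methylene. C6 carries one hydrogen and stands next to the carbon that bears the propyl group. C3 and C6 are linked three ways: through N4 and C2, through N5 and N9, and through the methylene and the propyl-bearing carbon.

Which bonds must change? C3-N5 and N9-C6 break, and N5 and N9 leave as dinitrogen, their link ending as a triple bond. C3-N4 rises to a double bond, C6-C2 rises to a double bond, and C2-N4 drops to a single bond.

The step drawn here, read from left to right, is a retro-Diels-Alder loss of dinitrogen from the bicyclic adduct of an azine and an alkene.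

How much energy should the step release? The forecaster reasoned that the new triple bond would repay more than the two carbon-nitrogen single bonds cost. It expected a further gain from conjugation between the new carbon-carbon double bond and the imine. It also expected some relief from opening the bicyclic frame around the quaternary C3.

How high should the barrier be? The forecaster pictured a saddle point that would already enjoy part of the stabilisation of the coming triple bond and of the conjugation. The methyl-bearing C3 should have a weakened C3-N5 bond, with an imine carbon developing there. C6 should be less activated, and the forecaster assumed that the concerted passage would average this out.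

The energies come next. Energies are given in electronic energy at ωB97M-V/def2-TZVP//B3LYP-D3(BJ)/def2-SVP in the gas phase, unless something else is named, and a barrier is counted from the reactant at its lowest located minimum. For this step the calculation finds a 10.8 kcal/mol barrier in electronic energy above the reactant at its lowest located minimum at ωB97M-V/def2-TZVP//B3LYP-D3(BJ)/def2-SVP in the gas phase. The blind forecast of 28.0 kcal/mol for the barrier in electronic energy above the reactant at its lowest located minimum at ωB97M-V/def2-TZVP//B3LYP-D3(BJ)/def2-SVP in the gas phase came out 17.2 kcal/mol too high.

How far does that barrier depend on the level used for the energy, with the geometries left alone? On the geometries optimised at B3LYP-D3(BJ)/def2-SVP, the saddle point's and those of the minima on both sides, the barrier in electronic energy above the reactant at its lowest located minimum in the gas phase comes to 7.3 kcal/mol at B3LYP-D3(BJ)/def2-SVP, 9.7 kcal/mol at M06-2X/6-311+G(d,p), 10.8 kcal/mol at PBE0-D3(BJ)/def2-SVP, 11.0 kcal/mol at ωB97X-D/def2-TZVP and 10.8 kcal/mol at ωB97M-V/def2-TZVP. Taken one comparison at a time, set against B3LYP-D3(BJ)/def2-SVP, M06-2X/6-311+G(d,p)//B3LYP-D3(BJ)/def2-SVP raises the barrier, counted from the reactant at its lowest located minimum, by 2.4 kcal/mol, both in electronic energy in the gas phase. In the second comparison, set against B3LYP-D3(BJ)/def2-SVP, PBE0-D3(BJ)/def2-SVP//B3LYP-D3(BJ)/def2-SVP raises the barrier, counted from the reactant at its lowest located minimum, by 3.5 kcal/mol, both in electronic energy in the gas phase. In the third, set against B3LYP-D3(BJ)/def2-SVP, ωB97X-D/def2-TZVP//B3LYP-D3(BJ)/def2-SVP raises the barrier, counted from the reactant at its lowest located minimum, by 3.7 kcal/mol, both in electronic energy in the gas phase.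

Where does the step lead, once past the saddle point? The step closes with a reaction energy in electronic energy between the minima at the two ends of the path at ωB97M-V/def2-TZVP//B3LYP-D3(BJ)/def2-SVP in the gas phase that comes to -35.6 kcal/mol. Beside that stands a reaction energy in electronic energy between the minima at the two ends of the path at B3LYP-D3(BJ)/def2-SVP in the gas phase that comes to -33.7 kcal/mol. The calculation also yields a reaction energy in electronic energy between the separate, relaxed molecules of the two sides at ωB97M-V/def2-TZVP//B3LYP-D3(BJ)/def2-SVP in the gas phase that comes to -34.0 kcal/mol. The blind forecast of -45.0 kcal/mol for the reaction energy in electronic energy between the separate, relaxed molecules of the two sides at ωB97M-V/def2-TZVP//B3LYP-D3(BJ)/def2-SVP in the gas phase came out 11.0 kcal/mol too low.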